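`F/[CH:8]=[CH:9]/[CH:6]=[CH2:3].N#C/[CH:4]=[CH:5]/Cl`

In every path the bonds change within a ring of six reacting atoms: C3, C6, C9 and C8 of the diene `F/[CH:8]=[CH:9]/[CH:6]=[CH2:3]` and C4 and C5 of the alkene `N#C/[CH:4]=[CH:5]/Cl`. C8 carries the fluorine, C3 is the unsubstituted methylene end, C4 carries the cyano group and C5 the chlorine. The two molecules can meet in two orientations. In the ortho orientation C3-C5 forms and C8-C4 forms, so the fluorine-bearing carbon ends up next to the cyano-bearing carbon in the product ring. In the meta orientation C3-C4 forms and C8-C5 forms, and the fluorine-bearing carbon ends up next to the chlorine-bearing carbon. In both orientations C6-C9 rises to a double bond, while C3-C6 drops to a single bond, as does C9-C8, and the alkene bond between C4 and C5 drops to a single bond as well.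

Each orientation has an exo and an endo transition state, which gives four paths. The exo ortho path leads to `N#C[C@H]1[C@H](Cl)CC=C[C@@H]1F`, the endo ortho path to `N#C[C@H]1[C@@H](F)C=CC[C@@H]1Cl`, the exo meta path to `N#C[C@@H]1CC=C[C@@H](F)[C@H]1Cl` and the endo meta path to `N#C[C@@H]1CC=C[C@H](F)[C@H]1Cl`. The products are cyclohexenes that differ in the position of the substituents or in the relative configuration at the three stereocentres. Three questions are open. How far have the new bonds come at each saddle point? How evenly do the two new bonds of one path develop? How high is each barrier from the common starting point?

For the first question a convention is needed: the bond orders are of Wiberg's kind, in the IAO basis and the charges are IAO charges, at B3LYP-D3(BJ)/def2-SVP. On the exo ortho path, the two forming bonds have made 35% of their change in bond order on average at the transition state of the exo ortho path. On the endo ortho path, the two forming bonds have made 34% of their change in bond order on average at the transition state of the endo ortho path. On the exo meta path, the two forming bonds have made 36% of their change in bond order on average at the transition state of the exo meta path, and on the endo meta path, the two forming bonds have made 35% of their change in bond order on average at the transition state of the endo meta path. As to the place of the saddle point along the reaction, the transition state is early in all four paths.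

The second question concerns the balance between the two new bonds. The calculation ranks the four paths in rising order of the synchronicity at the transition state: the exo ortho path, 0.78; the endo ortho path, 0.86, and the exo meta path, 0.91, about the same; the endo meta path, 0.98. For one path the pair of new bonds can be compared directly: at the transition state of the endo meta path, C8-C5 and C3-C4 are about equally far along.

How is the charge spread over the four ends that join? In the ortho orientation C8 meets C4 and C3 meets C5. The exo ortho saddle point carries 0.19 e on C8 at the transition state of the exo ortho path, -0.23 e on C4 and -0.26 e on C3. Its remaining alkene carbon holds -0.10 e on C5. In the meta orientation C8 meets C5 and C3 meets C4. The exo meta saddle point carries 0.18 e on C8 at the transition state of the exo meta path, -0.13 e on C5 and -0.25 e on C3. The cyano-bearing carbon there holds -0.20 e on C4.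

Now the energies, for which energies are given in electronic energy at ωB97M-V/def2-TZVP//B3LYP-D3(BJ)/def2-SVP in the gas phase, unless something else is named, and a barrier is counted from the separated molecules. The four reaction energies come out in rising order of the reaction energy in electronic energy between the separate, relaxed molecules of the two sides at ωB97M-V/def2-TZVP//B3LYP-D3(BJ)/def2-SVP in the gas phase: the endo ortho path, -47.9 kcal/mol, and the exo ortho path, -47.5 kcal/mol, and the exo meta path, -47.3 kcal/mol, and the endo meta path, -47.2 kcal/mol, about the same. The four barriers stand in rising order of the barrier in electronic energy above the separated molecules at ωB97M-V/def2-TZVP//B3LYP-D3(BJ)/def2-SVP in the gas phase: the exo ortho path, 19.8 kcal/mol, and the exo meta path, 20.1 kcal/mol, and the endo ortho path, 20.2 kcal/mol, and the endo meta path, 20.3 kcal/mol, about the same. Across the four paths the computed spread is a range of 0.5 kcal/mol between the lowest and the highest value of the barrier in electronic energy above the separated molecules at ωB97M-V/def2-TZVP//B3LYP-D3(BJ)/def2-SVP in the gas phase in the series. For the two exo paths, the barrier in electronic energy above the separated molecules at ωB97M-V/def2-TZVP//B3LYP-D3(BJ)/def2-SVP in the gas phase of the exo meta path and that of the exo ortho path lie 0.3 kcal/mol apart, which counts as about the same. For the two ortho paths, the barrier in electronic energy above the separated molecules at ωB97M-V/def2-TZVP//B3LYP-D3(BJ)/def2-SVP in the gas phase of the exo ortho path and that of the endo ortho path lie 0.4 kcal/mol apart, which counts as about the same. On the question of a verdict, the exo ortho path and the exo meta path lie too close to name a winner.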